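I read the drawn structures before anything else. One reactant is `[CH3:9][CH3:8]`, two methyl carbons, C8 and C9, joined by a single bond, each with hydrogens only. The other reactant is `CC=[C:2]=[NH:4]`. Its C2 sits between two double bonds, one to N4 and one to a carbon that bears a methyl group and one hydrogen. N4 bears one hydrogen.

Now the products. Both channels give `C=C` and an amine with a carbon-carbon double bond. I write out channel 2 in full: `[CH3:9][CH3:8].CC=[C:2]=[NH:4]>>[CH2:9]=[CH2:8].C/C=[CH:2]/[NH2:4]`. C2-H8 forms and N4-H9a forms. C8-H8 breaks and C9-H9a breaks. C8-C9 rises to a double bond, and N4-C2 drops to a single bond. I count the ring of reacting atoms: C2, H8, C8, C9, H9a, N4. Six atoms.

Channel 1 has the same list with H9b in the place of H9a. What differs is the drawn double bond of the product: channel 2 gives `C/C=C/N`, channel 1 gives `C/C=C\N`. That is the fork.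

What would one expect from the structures alone? The forecaster reasoned that ethane would have to come up to C2 either beside the methyl group or beside the lone hydrogen of the neighbouring carbon. It reasoned that channel 1 would put ethane beside that hydrogen and that channel 2 would put it beside the methyl group. The forecaster thought that this closeness to the methyl group should cost channel 2 some energy. The forecaster expected that the products would differ too slightly to matter at the saddle point. The forecaster judged that channel 1 would have the lower barrier.

I go to the saddle points, channel 2 as the opener. The calculation gives 1.30 Å for C2-H8 and 1.36 Å for N4-H9a and 1.39 Å for C8-H8 and 1.32 Å for C9-H9a at the transition state of channel 2. Among the two breaking bonds, C9-H9a at the transition state of channel 2, 1.32 Å, is shorter than C8-H8, 1.39 Å. For channel 1 the calculation gives 1.29 Å for C2-H8 and 1.37 Å for N4-H9b and 1.39 Å for C8-H8 and 1.31 Å for C9-H9b at the transition state of channel 1. There too, C8-H8 at the transition state of channel 1, 1.39 Å, is longer than C9-H9b, 1.31 Å.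

How far has each bond changed? I fix the terms: charges are IAO charges and bond orders are Wiberg bond orders in the IAO basis, at B3LYP-D3(BJ)/def2-SVP on the data set's geometries. On the hydrogen handed to carbon: at the transition state of channel 2, C8-H8 and C2-H8 are about equally far along, and at the transition state of channel 1, C8-H8 and C2-H8 are about equally far along. On the position of the saddle points: the transition state is central in both channels. The hydrogen handed to nitrogen carries a charge of 0.19 e on H9a at the transition state of channel 2, and its counterpart carries a charge of 0.19 e on H9b at the transition state of channel 1. Set side by side, the two channels are about the same in the C2-H8 distance, the C8-H8 distance, the charge on H8, the charge on C8, the charge on C9, the charge on N4 and the charge on C2, all at the transition state.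

Now I need energies, and a convention for them: energies are given in electronic energy at B3LYP-D3/TZVP in the gas phase, unless something else is named, and a barrier is counted from the separate reactants, each as the data set optimised it on its own. The energies are the RGD1 data set's own, at B3LYP-D3/TZVP; the set assigned each saddle point to its reaction with a trained classifier and reports no path followed from any of them at a DFT level; bond orders and charges are ours, at B3LYP-D3(BJ)/def2-SVP on the data set's geometries.

The two sides of the reaction come next: the reaction energy in electronic energy at B3LYP-D3/TZVP in the gas phase (between the molecules of the two sides, each as the data set optimised it on its own) on channel 1, 1.4 kcal/mol, and that on channel 2, 1.8 kcal/mol, are about the same.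

Then the barriers, where the fork is judged: the barrier in electronic energy at B3LYP-D3/TZVP in the gas phase (above the separate reactants, each as the data set optimised it on its own) of channel 2 and that of channel 1 lie 0.5 kcal/mol apart, which counts as about the same. On the forecast of the two channels: the blind forecast that channel 1 would have the lower barrier does not hold: the barrier in electronic energy at B3LYP-D3/TZVP in the gas phase (above the separate reactants, each as the data set optimised it on its own) on channel 1, 49.6 kcal/mol, and that on channel 2, 50.1 kcal/mol, are about the same. As for a choice between them, channel 1 and channel 2 lie too close to name a winner.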